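Which bonds have to be made and broken in `C[C:2](C)=[N+:6]=[N-:3].CS(=O)(=O)/[CH:8]=[CH:5]/C>>CS(=O)(=O)[C@@H:8]1[C:2](C)(C)[N:6]=[N:3][C@H:5]1C`? As drawn, from left to right, this step is a 1,3-dipolar cycloaddition of a diazo compound to an alkene. Two bonds form, C2-C8 and N3-C5, and you will find neither of them on the left. What breaks? No bond is lost outright: C2-N6 drops to a single bond, and C8-C5 drops to a single bond. Now look at the molecules. What is on the left? One partner is the diazo compound: C2 carries two methyl groups and is joined by a double bond to N6, which bears a formal plus charge, while N3 at the end of the chain bears a formal minus charge. The other partner is an alkene with C8 and C5 as its double-bonded carbons. What do those two carbons carry? C8 has a hydrogen and a methylsulfonyl group, C5 has a hydrogen and a methyl group, and these two groups are drawn trans. And on the right? You see one neutral molecule, a five-membered ring of three carbons and two nitrogens. Its atoms run C2, N6, N3, C5, C8, with a double bond between the two nitrogens. C8 and C5 are drawn as stereocentres. Electronic energies in the gas phase are used throughout; only the level of the energy changes: the geometries are those of B3LYP-D3(BJ)/def2-SVP; reaction energies are differences between the separate, relaxed molecules of the two sides. This step's reaction energy reads -39.8 kcal/mol at B3LYP-D3(BJ)/def2-SVP and -32.4 kcal/mol at B3LYP-D3(BJ)/def2-TZVP: the reaction energy shifts by +7.4 kcal/mol. In this class, with 719 steps counted, the same change of level shifts the reaction energy by +4.7 kcal/mol in the median, by +3.8 kcal/mol to +6.3 kcal/mol in eight of ten; this step is among those counted and lies over that span. For a further step of this class, its reaction energy at B3LYP-D3(BJ)/def2-SVP plus 4.7 kcal/mol stands for the one at B3LYP-D3(BJ)/def2-TZVP, give or take 1.6 kcal/mol, that span's farthest reach from its median; the margin tells how well the one level can stand in for the other in this class, not how accurate either is. This step by the rule: -39.8 kcal/mol plus 4.7 kcal/mol comes to -35.1 kcal/mol; at B3LYP-D3(BJ)/def2-TZVP the calculation gives -32.4 kcal/mol; the difference, 2.7 kcal/mol, is outside the margin. On the same geometries the more reliable ωB97M-V/def2-TZVP gives this step a reaction energy of -43.4 kcal/mol.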